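`CC(C)(C)[C:6](=[CH2:4])[CH2:8][N+:3](C)(C)[O-:1]`

What changes in this rearrangement when the group on C6 is tert-butyl in one molecule and propanoyl in the other?

The single change is that group on C6, and everything else in the two molecules is the same. Take the tert-butyl member as a drawn reaction: `CC(C)(C)[C:6](=[CH2:4])[CH2:8][N+:3](C)(C)[O-:1]>>CC(C)(C)[C:6]([CH2:4][O:1][N:3](C)C)=[CH2:8]`. The propanoyl member is drawn the same way: `CCC(=O)[C:6](=[CH2:4])[CH2:8][N+:3](C)(C)[O-:1]>>CCC(=O)[C:6]([CH2:4][O:1][N:3](C)C)=[CH2:8]`. Read the reactant atom by atom. N3 carries a positive formal charge and O1, bonded to it, a negative one. N3 is also bonded to C8, and C8 is bonded to C6, which is joined to C4 by a double bond. In the product, O1 sits on C4 and N3 has lost C8. C4-O1 forms and C8-N3 breaks in the same step, while C6-C8 rises to a double bond and C4-C6 drops to a single bond. The group on C6 stands next to C4 and C8, the two carbons that change partners, and on neither the forming nor the breaking bond.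

That leaves open questions. What does the swap do to the barrier? Does it reach the bond that breaks, the bond that forms, or both?

For the energies, the level is ωB97M-V/def2-TZVP//B3LYP-D3(BJ)/def2-SVP in the gas phase, the energies are given in electronic energy and a barrier is counted from the reactant at its lowest located minimum, unless something else is named. In the calculation, from the propanoyl member to the tert-butyl member the barrier in electronic energy above the reactant at its lowest located minimum at ωB97M-V/def2-TZVP//B3LYP-D3(BJ)/def2-SVP in the gas phase goes up by 6.6 kcal/mol, from 17.3 kcal/mol to 23.9 kcal/mol.

Now look at each transition state. The charges are IAO charges and the bond orders are of Wiberg's kind, in the IAO basis, at B3LYP-D3(BJ)/def2-SVP. Start with the bond that is leaving the carbon chain: how far has C8-N3 gone toward breaking? By the computed bond orders, the share of its change in bond order that C8-N3 has made at the transition state of the tert-butyl member, 61%, is larger than that at the transition state of the propanoyl member, 45%. And the new bond, C4-O1? Here the share of its change in bond order that C4-O1 has made at the transition state of the tert-butyl member, 29%, is smaller than that at the transition state of the propanoyl member, 41%. Now set the two bonds beside each other inside each member: C8-N3 and C4-O1 are about equally far along at the transition state of the propanoyl member, while at the transition state of the tert-butyl member, C4-O1 is less advanced than C8-N3. Along the path, the transition state is central in both members.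

What about the charges on the two carbons that change partners? The calculation finds that the charge on C4 at the transition state of the tert-butyl member, -0.20 e, is more negative than that at the transition state of the propanoyl member, -0.13 e, and the charge on C8 at the transition state of the tert-butyl member, -0.26 e, is more negative than that at the transition state of the propanoyl member, -0.19 e. For the remaining pair of reacting atoms, the two members are about the same in the charge on N3 and the charge on O1, all at the transition state.

Where does each step end? By the calculation, the reaction energy in electronic energy between the reactant and the product, each at its lowest located minimum at ωB97M-V/def2-TZVP//B3LYP-D3(BJ)/def2-SVP in the gas phase for the propanoyl member, -10.6 kcal/mol, is higher than that for the tert-butyl member, -12.5 kcal/mol.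

How does the barrier go with the share of its change that C8-N3 has made?

In this pair the lower barrier in electronic energy above the reactant at its lowest located minimum at ωB97M-V/def2-TZVP//B3LYP-D3(BJ)/def2-SVP in the gas phase goes with the smaller share of its change in bond order that C8-N3 has made at the transition state.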